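In `[CH:7]#[N+:3][CH2-:8].C[C:2]#[C:1]c1cccc([N+](=O)[O-])c1>>C[C:2]1=[C:1](c2cccc([N+](=O)[O-])c2)[CH2:8][N:3]=[CH:7]1` the bonds to make are C7-C2 and C8-C1, and none is drawn as breaking. The step drawn here, read from left to right, is a 1,3-dipolar cycloaddition of a nitrile ylide to an alkyne.

The three-atom partner, `[CH:7]#[N+:3][CH2-:8]`, is a short open chain. C7 carries one hydrogen and is tied to N3 by a triple bond, and N3 is tied by a single bond to C8, which carries two hydrogens. N3 bears the formal positive charge and C8 the formal negative one. The two ends of this chain, C7 and C8, are the carbons that take up the new bonds.

The other partner, `C[C:2]#[C:1]c1cccc([N+](=O)[O-])c1`, holds the triple bond C2-C1. C2 carries a methyl group. C1 carries a benzene ring, and that ring has a nitro group meta to C1. The two alkyne carbons differ, and the drawing pairs C7 with the methyl-bearing carbon and C8 with the aryl-bearing one.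

The product, `C[C:2]1=[C:1](c2cccc([N+](=O)[O-])c2)[CH2:8][N:3]=[CH:7]1`, is a five-membered ring that runs C1, C2, C7, N3, C8 and back to C1. The triple bond C2-C1 is a double bond in this ring. The link between N3 and C7 is a double bond as well, C8 is a ring methylene, and both formal charges are gone.

Nothing was optimised in a solvent model: the gas-phase geometries are kept, and the energy in such a model is computed on them as they are; each barrier stands above the separated molecules; the barriers told here are electronic energies, all at B3LYP-D3(BJ)/def2-SVP. For this step the calculation gives a barrier of 6.9 kcal/mol in the gas phase and of 8.0 kcal/mol in a conductor-like polarizable continuum model of toluene, and the shift is +1.1 kcal/mol. Taking the 305 counted steps of the class together, the shifts centre on a median of +1.0 kcal/mol, with eight of ten inside +0.6 kcal/mol to +1.4 kcal/mol; this step is one of the counted; it lies within that span. With a further step of the class in view, the barrier in the gas phase plus 1.0 kcal/mol serves as the estimate of the one in the conductor-like model of toluene; the margin on that is 0.4 kcal/mol, the span's greatest distance from the median; what the margin covers is the shift's spread among the counted steps, not a model's error. With this step's own numbers the rule reads 6.9 kcal/mol plus 1.0 kcal/mol, or 7.9 kcal/mol; computed in the conductor-like model of toluene, the barrier is 8.0 kcal/mol, so that 0.1 kcal/mol lies between the two, inside the margin; without the 1.0 kcal/mol of the rule the gap is 1.1 kcal/mol.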